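Look at what sits on the reacting atoms of `C=CC[N+:4](=[CH2:7])[O-:3]`. N4 carries an allyl group and a formal positive charge. O3 is bonded to N4 and carries a formal negative charge. C7 is a bare methylene end, doubly bonded to N4, with two hydrogens and no other group. So you have a nitrone with three atoms in a row, O3, N4 and C7, and the only substituent on that row stands on N4.

Now the partner, `CC(=O)[C:5]#[CH:2]`. C5 and C2 are joined by a triple bond. C5 carries the acetyl group, and C2 carries a single hydrogen.

What does the product tell you? Read `C=CC[N:4]1[CH2:7][C:5](C(C)=O)=[CH:2][O:3]1` atom by atom. You go round a ring of five atoms: O3, N4, C7, C5, C2, and back to O3.

Which end of the alkyne has met which end of the nitrone? C7 is now bonded to C5, the carbon with the acetyl group, and O3 is bonded to C2, the carbon with the hydrogen. Those two new bonds close the ring. C7-N4 drops to a single bond, and C5-C2 drops to a double bond, which lies inside the ring with the acetyl group on C5. What about N4-O3? It is drawn as a single bond on both sides, and the formal charges on N4 and O3 are gone from the product. The allyl group on N4 is drawn the same on both sides, with its double bond in place, and so is the carbonyl of the acetyl group.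

And the saddle point between these structures? There the reacting atoms O3, N4, C7, C5 and C2 form a ring of five atoms. How high does it stand?

Each number in a solvent rests on single points at the gas-phase geometries, in electronic energy at B3LYP-D3(BJ)/def2-SVP, and is set against the gas phase; the barrier is counted from the complex of the two partners; up to 0.5 kcal/mol counts as about the same. For this step the calculation gives a barrier of 10.2 kcal/mol in the gas phase. Acetonitrile raises the barrier by 0.3 kcal/mol in the conductor-like model and lowers it by 0.1 kcal/mol in SMD: both count as about the same as in the gas phase. Toluene raises the barrier by 0.2 kcal/mol in the conductor-like model and raises it by 0.1 kcal/mol in SMD: both count as about the same as in the gas phase. In the conductor-like model the barrier comes out about the same in acetonitrile and in toluene: 0.1 kcal/mol apart. Charges are IAO charges. The labelled atoms are O3, N4 and C7 of the nitrone and C5 and C2 of the alkyne: C7-C5 and O3-C2 form, C7-N4 drops to a single bond, and C5-C2 drops to a double bond. The labelled atoms bear 0.28 e less charge, whatever its sign, at the transition state than at the reactant end of the path. In every 100 steps computed alike whose labelled atoms bear over 0.10 e less charge, signs aside, at the transition state, acetonitrile in the conductor-like model lowers the barrier in 31, raises it in 33 and leaves it about the same in 36: this step belongs to the 36 with about the same barrier; in SMD acetonitrile leaves this step's barrier about the same.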